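Which bonds change in `C[Si](C)(C)[C:8]1=[CH:2][CH2:3][C:5](=[O:4])[C@H:9]1C>>C[Si](C)(C)/[C:8](=[CH:9]/C)[CH:2]=[CH2:3].[C-:5]#[O+:4]`, and how high is its barrier?

Two bonds have to break: C9-C5 and C3-C5. Nothing has to be made between atoms that stand apart in the reactant; every other change is a change of order along a bond already there. Look at C5 in the reactant. It is the carbonyl carbon of the ring, joined to its ring neighbours C9 and C3 and doubly bonded to O4. With both ring bonds gone, C5 and O4 leave as carbon monoxide, drawn with a formal negative charge on C5 and a formal positive charge on O4. C5-O4 rises to a triple bond.

Now walk round what remains. The reactant is a five-membered ring of C8, C2, C3, C5 and C9, with one double bond, between C8 and C2. Take C5 out and the ring opens to the chain C9, C8, C2, C3. C9-C8 rises to a double bond. C2-C3 rises to a double bond. C8-C2 drops to a single bond. The one double bond of the ring has become the single bond between the two double bonds of a diene. The trimethylsilyl group stays on C8 and the methyl group stays on C9, which carries a hydrogen and is a stereocentre as drawn in the reactant and a doubly bonded carbon in the product. C3, a methylene in the ring, becomes the methylene end of the diene. One molecule goes in and two come out, the silyl diene and carbon monoxide.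

What remains to ask is how much it costs to reach the saddle point between this ring and these two products.

Each number in a solvent rests on single points at the gas-phase geometries, in electronic energy at B3LYP-D3(BJ)/def2-SVP, and is set against the gas phase; the barrier is counted from the minimum at the reactant end of the path; up to 0.5 kcal/mol counts as about the same.

For this extrusion the calculation finds a barrier of 56.1 kcal/mol in the gas phase.

In the conductor-like model acetonitrile raises the barrier by 2.1 kcal/mol and toluene raises it by 1.2 kcal/mol.

In SMD acetonitrile raises the barrier by 3.4 kcal/mol and toluene raises it by 2.6 kcal/mol.

Between the conductor-like model and SMD the barrier differs most for toluene: by 1.4 kcal/mol, SMD's being the higher.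

By charge is meant the IAO charge.

The labelled atoms are the ring carbons C8, C2, C3, C5 and C9 and the carbonyl oxygen O4, and the bonds that change at them are C9-C5, C3-C5, C9-C8, C2-C3, C5-O4 and C8-C2.

Signs aside, the labelled atoms bear 0.41 e less charge at the transition state than at the reactant end of the path.

In every 100 steps computed alike whose labelled atoms bear over 0.10 e less charge, signs aside, at the transition state, acetonitrile in the conductor-like model lowers the barrier in 31, raises it in 33 and leaves it about the same in 36: this step belongs to the 33 with the higher barrier; in SMD acetonitrile raises this step's barrier.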